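`O=[C:1]=[CH:2]Cl.CC(C)[CH:7]=[O:4]`

Notes to self on the ketene and aldehyde pair. Both reactions use the same ketene, `O=[C:1]=[CH:2]Cl`, which carries chlorine on C2; C1 is the carbon bonded to C2 and to the ketene oxygen. The aldehyde partner has its carbonyl carbon at C7 and its carbonyl oxygen at O4. The one thing that differs is the group on C7: isopropyl in `CC(C)[CH:7]=[O:4]`, cyclopropyl in `[O:4]=[CH:7]C1CC1`. Two bonds form, C2-C7 and C1-O4. The varied group sits directly on C7, an atom that gains a bond in this step. The whole reaction for the isopropyl member is `O=[C:1]=[CH:2]Cl.CC(C)[CH:7]=[O:4]>>CC(C)[C@H:7]1[C@@H:2](Cl)[C:1](=O)[O:4]1`. The products are four-membered lactones, `CC(C)[C@@H]1OC(=O)[C@@H]1Cl` and `O=C1O[C@@H](C2CC2)[C@H]1Cl`.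

From the structures the forecaster pictured C7 as partly cationic at the transition state. It reasoned that a cyclopropyl ring should ease that positive charge through its bent ring bonds, and that an isopropyl group could offer only weak help. The forecaster argued that conjugation of the ring with the carbonyl should also stabilize the starting aldehyde. The forecaster judged that this second effect would be the weaker one and would cancel part of the benefit. It concluded that the cyclopropyl member would have the lower barrier, and it expected the gap between the two members to stay moderate.

Energies are given in electronic energy at ωB97M-V/def2-TZVP//B3LYP-D3(BJ)/def2-SVP in the gas phase, unless something else is named, and a barrier is counted from the separated molecules. On the direction of the effect: the blind forecast that the cyclopropyl member would have the lower barrier does not hold: the barrier in electronic energy above the separated molecules at ωB97M-V/def2-TZVP//B3LYP-D3(BJ)/def2-SVP in the gas phase for the cyclopropyl member, 18.8 kcal/mol, is higher than that for the isopropyl member, 17.0 kcal/mol. The blind forecast of 1.8 kcal/mol for the gap by which the cyclopropyl member would lie below the other, both barriers taken in electronic energy above the separated molecules at ωB97M-V/def2-TZVP//B3LYP-D3(BJ)/def2-SVP in the gas phase, came out 3.6 kcal/mol too large. Going from the isopropyl member to the cyclopropyl member, the barrier in electronic energy above the separated molecules at ωB97M-V/def2-TZVP//B3LYP-D3(BJ)/def2-SVP in the gas phase of the cyclopropyl member lies 1.8 kcal/mol above that of the isopropyl member. Worth keeping a second pair of barriers beside those. The barrier in electronic energy above the separated molecules at B3LYP-D3(BJ)/def2-SVP in the gas phase for the cyclopropyl member, 14.5 kcal/mol, is higher than that for the isopropyl member, 13.3 kcal/mol.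

Now the transition states, each looked at in turn. By bond order is meant the Wiberg bond order in the IAO basis, by charge the IAO charge, at B3LYP-D3(BJ)/def2-SVP. The place to look is C2-C7, the bond that forms at the changed atom. Beside it go the charges on C7, on C2 and on C1. The two members are about the same in the share of its change in bond order that C2-C7 has made, the charge on C2, the charge on C1 and the charge on C7, all at the transition state.

That leaves the other bond that forms, C1-O4, which closes onto the aldehyde oxygen. For that bond, the share of its change in bond order that C1-O4 has made at the transition state of the cyclopropyl member, 48%, is larger than that at the transition state of the isopropyl member, 37%. At the oxygen end, the charge on O4 at the transition state of the isopropyl member, -0.39 e, is more negative than that at the transition state of the cyclopropyl member, -0.36 e. The transition state is early in both members.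

Past the saddle point the ring is closed and the step ends at the lactone. For that end point, the reaction energy in electronic energy between the separate, relaxed molecules of the two sides at ωB97M-V/def2-TZVP//B3LYP-D3(BJ)/def2-SVP in the gas phase for the isopropyl member, -38.5 kcal/mol, is lower than that for the cyclopropyl member, -35.4 kcal/mol.

Does the barrier go along with the share of its change in bond order that C1-O4 has made?

In this pair the lower barrier in electronic energy above the separated molecules at ωB97M-V/def2-TZVP//B3LYP-D3(BJ)/def2-SVP in the gas phase goes with the smaller share of its change in bond order that C1-O4 has made at the transition state.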